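Exam question: trace the reaction `CC1(C)CC(=O)[N-:9][N+:8]1=[CH2:4].C/[CH:7]=[N:1]/C>>CC1(C)CC(=O)[N:9]2[N:8]1[CH2:4][N:1](C)[C@@H:7]2C` along its path from the reactant end to the product end, and state where its transition state lies and how high its barrier is.

As drawn, from left to right, this step is a 1,3-dipolar cycloaddition of an azomethine imine to an imine.

At the reactant end stand two molecules. One is `C=[N+]1[N-]C(=O)CC1(C)C`, which holds a five-membered ring of three carbons and two nitrogens. In the labelled drawing `CC1(C)CC(=O)[N-:9][N+:8]1=[CH2:4]`, N8 carries the positive formal charge and a double bond to the methylene carbon C4. N9, its neighbour in the ring, carries the negative formal charge and is bonded to the carbonyl carbon. The ring carbon on the other side of N8 bears two methyl groups. The other molecule is the imine `C/[CH:7]=[N:1]/C`, with a double bond between C7 and N1; C7 carries a methyl group and a hydrogen, and N1 carries a methyl group.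

The drawn product is `CC1(C)CC(=O)[N:9]2[N:8]1[CH2:4][N:1](C)[C@@H:7]2C`. Two new bonds are needed to reach it: C4-N1 forms and N9-C7 forms. C4-N8 drops to a single bond, and N1-C7 drops to a single bond. In the product, N8 is bonded to N9, C4 and the ring carbon with the two methyl groups. N1 is bonded to C4, C7 and its methyl group, and C7 is bonded to N9, N1, a methyl group and a hydrogen. The plain structure `C[C@H]1N(C)CN2N1C(=O)CC2(C)C` holds two five-membered rings that share one nitrogen-nitrogen bond.

The path in the calculation runs through an exo transition state. Energies are given in electronic energy at B3LYP-D3(BJ)/def2-SVP in the gas phase and a barrier is counted from the complex of the two partners, unless something else is named. Bond orders are Wiberg bond orders in the IAO basis.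

The atoms to watch along the path are C4 with N1 and N9 with C7. 3% of the way along the stretch of the path in which the bonds change, the electronic energy at B3LYP-D3(BJ)/def2-SVP in the gas phase lies 5.0 kcal/mol above the complex of the two partners; C4-N1 measures 2.57 Å (bond order 0.07), N9-C7 measures 2.53 Å (0.07).

Where does the transition state lie? The transition state is reached at 45% of the stretch of the path in which the bonds change.

How high is the barrier? The calculation finds a 14.9 kcal/mol barrier at B3LYP-D3(BJ)/def2-SVP in the gas phase, in electronic energy, above the complex of the two partners. Beside it stands a 17.2 kcal/mol barrier at ωB97M-V/def2-TZVP//B3LYP-D3(BJ)/def2-SVP in the gas phase, in electronic energy, above the complex of the two partners.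

Is the transition state early or late? Early or late is judged here by the bond orders: on average the two forming bonds have come 37% of their way at the transition state (early under 40%, late over 60%), which makes it early; the place on the way, in per cent of the stretch, is a second measure.

The same pairs of atoms, C4 with N1 and N9 with C7, come up again at the next point. 50% of the way along the stretch of the path in which the bonds change, the electronic energy at B3LYP-D3(BJ)/def2-SVP in the gas phase lies 14.3 kcal/mol above the complex of the two partners; C4-N1 measures 1.83 Å (bond order 0.58), N9-C7 measures 2.21 Å (0.32).

At 50% of that stretch the path is not yet at its end: the energy there lies 34.8 kcal/mol above the minimum at the product end of the path. The calculation gives a reaction energy of -20.5 kcal/mol at B3LYP-D3(BJ)/def2-SVP in the gas phase, in electronic energy, between the minima at the two ends of the path.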